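`CC(=O)OCc1cccc(-[c:8]2[n:4][s:3][c:1](=O)[o:6]2)c1`

On the left side, C8 carries a benzene ring, C1 carries a carbonyl oxygen, and the two are held apart in a five-membered ring by O6 on one side and by N4 and S3 on the other: `CC(=O)OCc1cccc(-[c:8]2[n:4][s:3][c:1](=O)[o:6]2)c1>>CC(=O)OCc1cccc([C:8]#[N+:4][S-:3])c1.O=[C:1]=[O:6]`. As drawn, from left to right, this step is a loss of carbon dioxide from a 1,3,4-oxathiazol-2-one to a nitrile sulfide.

The starting molecule has two parts. Going round the heterocycle, the ring atoms run C8, N4, S3, C1, O6, and O6 closes back on C8. The benzene ring on C8 has another substituent in the meta position, an acetoxymethyl group: a methylene carbon joined to the oxygen of an acetate ester. None of the atoms of that side chain carries a label, and it appears unchanged on the right side.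

Neither C8 nor C1 bears a hydrogen. The neighbours of C8 are the aryl carbon, N4 and O6; those of C1 are S3, O6 and the carbonyl oxygen. S3 has only its two ring neighbours, N4 and C1.

Two bonds of the ring break: C8-O6 and S3-C1. These two cuts split the ring into two parts, so C8, N4 and S3 stay on the aryl group while C1 leaves with both its oxygens as carbon dioxide. C1-O6 rises to a double bond, and C1 now bears two double-bonded oxygens. C8-N4 is drawn as a triple bond on the right, and the new chain ends at S3, with a formal positive charge on N4 and a formal negative charge on S3.

The geometries come from B3LYP-D3(BJ)/def2-SVP; the barriers, electronic energies in the gas phase, count from the reactant at its lowest located minimum. 40.5 kcal/mol at M06-2X/def2-TZVP, 41.7 kcal/mol at ωB97M-V/def2-TZVP: this step's barrier moves by +1.2 kcal/mol between the two. Over 170 steps of the class, computed alike, that change has a median of +1.1 kcal/mol; its middle eight tenths run from +0.7 kcal/mol to +1.2 kcal/mol: this step lies at the upper edge of that span. Add the class's median to a barrier at M06-2X/def2-TZVP: in eight of ten or more of these steps the sum lay within 0.4 kcal/mol of the barrier at ωB97M-V/def2-TZVP; on a next step of the class allow for as much. For this step too the sum came within the allowance: 41.6 kcal/mol, 0.1 kcal/mol from its barrier at ωB97M-V/def2-TZVP; taken as it is, the barrier at M06-2X/def2-TZVP misses that at ωB97M-V/def2-TZVP by 1.2 kcal/mol; this step is itself among the 170 steps counted.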